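`C/[C:9](C(O)[NH:8]C)=[CH:5]/O`

Two bonds carry this step. N8-C5 forms, and C9-C5 drops to a single bond. The starting material is `CNC(O)/C(C)=C\O`, written with labels as `C/[C:9](C(O)[NH:8]C)=[CH:5]/O`. In it, the amine nitrogen N8 carries a methyl group and a hydrogen. It is joined to a carbon that bears a hydroxyl group, and that carbon is joined to C9. C9 carries a methyl group and is double-bonded to C5, whose own substituents are a hydroxyl group and a hydrogen.

When N8 reaches across to C5, four atoms are tied into a ring: N8, the hydroxyl-bearing carbon, C9 and C5. The product is `C[C-:9]1[C@@H](O)[N@@H+:8](C)[C@H:5]1O`. As drawn, N8 still holds its hydrogen and its methyl group and now has four bonds, so it carries a positive formal charge. C9 has given up its double bond and is drawn with a negative formal charge. No atom leaves and no hydrogen moves. At the saddle point the reacting atoms form a ring of four atoms.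

The saddle point and the minima on both sides of it were located at B3LYP-D3(BJ)/def2-SVP in the gas phase. The other levels were then applied as single points on those structures. For a chemist reading a quoted barrier, the open questions are practical ones. How high is the climb for this ring closure? How much does the number move when the level is changed? Does the dispersion term matter for a molecule of this size?

One convention is needed beforehand: unless something else is named, an energy here is an electronic energy at B3LYP-D3(BJ)/def2-SVP in the gas phase, and a barrier is counted from the minimum at the reactant end of the path.

The shifts come ahead of the barriers, starting with the dispersion term. The calculation finds that at B3LYP-D3(BJ)/def2-SVP, in electronic energy, the D3(BJ) dispersion term moves the barrier, counted from the minimum at the reactant end of the path, by 0.2 kcal/mol, which counts as about the same. Next is the step to another level with a triple-zeta basis, and the calculation gives that in electronic energy in the gas phase, the change from B3LYP-D3(BJ)/def2-SVP to M06-2X/def2-TZVP//B3LYP-D3(BJ)/def2-SVP moves the barrier, counted from the minimum at the reactant end of the path, by 0.7 kcal/mol, which counts as about the same. For the last level of the set, the result is that in electronic energy in the gas phase, the change from B3LYP-D3(BJ)/def2-SVP to ωB97M-V/def2-TZVP//B3LYP-D3(BJ)/def2-SVP lowers the barrier, counted from the minimum at the reactant end of the path, by 1.3 kcal/mol.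

Now the barriers themselves, in the same order of levels. According to the calculation, with the saddle point and the minima on both sides kept as optimised at B3LYP-D3(BJ)/def2-SVP, the barrier in electronic energy above the minimum at the reactant end of the path in the gas phase comes to 66.1 kcal/mol at B3LYP-D3(BJ)/def2-SVP, 66.2 kcal/mol at B3LYP/def2-SVP, 66.7 kcal/mol at M06-2X/def2-TZVP and 64.7 kcal/mol at ωB97M-V/def2-TZVP.

What remains is the energy of the charge-separated four-membered ring relative to the open chain. At the geometry's own level the calculation gives a reaction energy of 56.9 kcal/mol in electronic energy between the minima at the two ends of the path at B3LYP-D3(BJ)/def2-SVP in the gas phase. With the dispersion term left out it gives a reaction energy of 57.2 kcal/mol in electronic energy between the minima at the two ends of the path at B3LYP/def2-SVP//B3LYP-D3(BJ)/def2-SVP in the gas phase. The next level yields a reaction energy of 56.0 kcal/mol in electronic energy between the minima at the two ends of the path at M06-2X/def2-TZVP//B3LYP-D3(BJ)/def2-SVP in the gas phase. The last level yields a reaction energy of 54.6 kcal/mol in electronic energy between the minima at the two ends of the path at ωB97M-V/def2-TZVP//B3LYP-D3(BJ)/def2-SVP in the gas phase.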